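Two bonds have to be made in `CC/[CH:3]=[N+:2](/C)[O-:9].CN(C)[C:8]#[C:6]C>>CC[C@H:3]1[N:2](C)[O:9][C:8](N(C)C)=[C:6]1C`: C3-C6 and O9-C8. What else has to change between the left side and the right? C3-N2 drops to a single bond, and the triple bond C6-C8 is drawn as a double bond on the right. The step drawn here, read from left to right, is a 1,3-dipolar cycloaddition of a nitrone to an alkyne. Which atoms end up joined? O9, with the negative formal charge on the left, ends on C8, the alkyne carbon bearing the dimethylamino group. C3, bearing the ethyl group, ends on C6, the alkyne carbon bearing the methyl group.

At the saddle point the reacting atoms form a ring of five atoms. Where was that saddle point found? It was optimised at B3LYP-D3(BJ)/def2-SVP, as were the minima on both sides, and every other level here is a single point on those geometries. A barrier is always a barrier at some level. Two things have to be known, then. How far does the number differ at another level? And what does each level give for this saddle point?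

The level is B3LYP-D3(BJ)/def2-SVP in the gas phase, the energies are given in electronic energy and a barrier is counted from the complex of the two partners, unless something else is named. The shifts come before the barriers. Going from B3LYP-D3(BJ)/def2-SVP to M06-2X/def2-TZVP//B3LYP-D3(BJ)/def2-SVP, in electronic energy in the gas phase, raises the barrier, counted from the complex of the two partners, by 4.5 kcal/mol. A second check asks the same thing of a further level. Going from B3LYP-D3(BJ)/def2-SVP to PBE0-D3(BJ)/def2-SVP//B3LYP-D3(BJ)/def2-SVP, in electronic energy in the gas phase, lowers the barrier, counted from the complex of the two partners, by 1.2 kcal/mol.

Those are differences, and a sceptic also wants the barriers themselves. The level of the geometries gives a 17.6 kcal/mol barrier above the complex of the two partners, in electronic energy at B3LYP-D3(BJ)/def2-SVP in the gas phase. The first single-point level gives a 22.1 kcal/mol barrier above the complex of the two partners, in electronic energy at M06-2X/def2-TZVP//B3LYP-D3(BJ)/def2-SVP in the gas phase. The second gives a 16.4 kcal/mol barrier above the complex of the two partners, in electronic energy at PBE0-D3(BJ)/def2-SVP//B3LYP-D3(BJ)/def2-SVP in the gas phase.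

What separates the two ends of the path? The level of the geometries yields a -41.0 kcal/mol reaction energy between the minima at the two ends of the path, in electronic energy at B3LYP-D3(BJ)/def2-SVP in the gas phase. The first single-point level yields a -41.3 kcal/mol reaction energy between the minima at the two ends of the path, in electronic energy at M06-2X/def2-TZVP//B3LYP-D3(BJ)/def2-SVP in the gas phase. The second yields a -49.0 kcal/mol reaction energy between the minima at the two ends of the path, in electronic energy at PBE0-D3(BJ)/def2-SVP//B3LYP-D3(BJ)/def2-SVP in the gas phase.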